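`C/[N:1]=[N+:6](\C)[N-:4]C(=O)C(F)(F)F.COC(=O)C[C:9]#[CH:8]`

On the azimine, methyl groups sit on N1 and on N6, and a trifluoroacetyl group sits on N4, its carbonyl carbon bonded directly to that nitrogen. The three nitrogens form an open chain, `C/[N:1]=[N+:6](\C)[N-:4]C(=O)C(F)(F)F`, with N1 doubly bonded to N6, a formal positive charge on N6 and a formal negative charge on N4. The alkyne `COC(=O)C[C:9]#[CH:8]` has C8 as its terminal carbon, bearing one hydrogen. Its other alkyne carbon, C9, carries a methylene group, and that methylene group is bonded to the carbonyl carbon of a methyl ester. The reaction as drawn is `C/[N:1]=[N+:6](\C)[N-:4]C(=O)C(F)(F)F.COC(=O)C[C:9]#[CH:8]>>COC(=O)C[C:9]1=[CH:8][N:1](C)[N:6](C)[N:4]1C(=O)C(F)(F)F`. As drawn, from left to right, this step is a 1,3-dipolar cycloaddition of an azimine to an alkyne.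

Two bonds form, N1-C8 and N4-C9. N1, with its methyl group, bonds to C8, the alkyne carbon that bears the hydrogen. N4, with its trifluoroacetyl group, bonds to C9, the alkyne carbon that bears the methylene group. The central atom N6 gains no new partner: it keeps its methyl group and stays bonded to N1 and N4. N1-N6 drops to a single bond. C8-C9, a triple bond in the alkyne, is a double bond in the product. The formal charges on N6 and N4 stand in the azimine and are absent from the drawn product, `COC(=O)C[C:9]1=[CH:8][N:1](C)[N:6](C)[N:4]1C(=O)C(F)(F)F`, which is a neutral molecule with a five-membered ring of three nitrogens and two carbons, in the sequence C9, C8, N1, N6, N4. The double bond of that ring lies between its two carbons, and each ring nitrogen is singly bonded to its two ring neighbours and carries one substituent. Every group stays on the atom that bore it in the reactants: methyl on N1 and N6, trifluoroacetyl on N4, hydrogen on C8, and the methylene group with its ester on C9. At the saddle point, the reacting atoms form a ring of five atoms. How far have N1-C8 and N4-C9 come at that point?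

Energies are electronic, at B3LYP-D3(BJ)/def2-SVP in the gas phase, counted from the complex of the two partners; how far a bond has come means the share made of its change in Wiberg bond order between the path's two ends. This step's barrier is 14.5 kcal/mol and its reaction energy -49.3 kcal/mol. The saddle point has N1-C8 at 2.03 Å (bond order 0.40) and N4-C9 at 2.23 Å (bond order 0.27). There the two forming bonds have come 31% of their way on the mean; in its class, 158 steps computed alike, the median is 30% and eight of ten lie between 28% and 32%: this step lies at the upper edge of that span, within a point of its end. These steps split at their median reaction energy, -51.5 kcal/mol: the more downhill half has its saddle points at a median of 29%, the other half at 30%: within a point of each other: in this class the two halves do not part; this step is of the less downhill half. Beside two other classes computed alike, from the most downhill on, each with its median reaction energy and the median of how far the bonds have come at its saddle points: this step's class, 158 steps: -51.5 kcal/mol, 30%; a ring closure of an alpha-diazoimine to a 1,2,3-triazole, 54 steps: -22.4 kcal/mol, 20%; a 1,3-dipolar cycloaddition of nitrous oxide to an alkene, 71 steps: +0.9 kcal/mol, 42%. On a next step of this step's class allow for 2 points to either side of the class's median: eight of ten or more of its steps lie within that. At the more reliable ωB97M-V/def2-TZVP the median reaction energy for the 1,3-dipolar cycloaddition of nitrous oxide to an alkene would be about -5 kcal/mol in place of +0.9 kcal/mol, so over half of the steps counted for it are downhill, not uphill.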